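`C[C:7]1(C)[O:8][CH:1]=[C:2]1CC#N`

I start with the ring as drawn. It has four atoms: C7, O8, C1 and C2. C7 carries two methyl groups and is bonded to O8 and C2. C1 carries one hydrogen and is bonded to O8. C2 carries a methylene group with a cyano group on it, and a double bond joins C2 to C1.

Here is the step: `C[C:7]1(C)[O:8][CH:1]=[C:2]1CC#N>>C[C:7](C)=[C:2](CC#N)[CH:1]=[O:8]`

The step drawn here, read from left to right, is a four-electron ring opening of a 2H-oxete.

I read the changes off the two sides. O8-C7 breaks. C2-C7 rises to a double bond. O8-C1 rises to a double bond. C1-C2 drops to a single bond. The product has no ring, and C7 keeps both methyl groups.

What does it cost to reach the saddle point? And when I say the barrier, which number do I mean? What kind of energy, and counted from where?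

I fix my convention now: unless the sentence names something else, read every energy as electronic energy at ωB97M-V/def2-TZVP on geometries from B3LYP-D3(BJ)/def2-SVP in the gas phase and every barrier as measured from the reactant at its lowest located minimum.

I begin with the bare electronic energy. The saddle point carries a 28.6 kcal/mol barrier at ωB97M-V/def2-TZVP//B3LYP-D3(BJ)/def2-SVP in the gas phase, in electronic energy, above the reactant at its lowest located minimum.

Next I bring in zero-point energy. I write down a 26.7 kcal/mol barrier at ωB97M-V/def2-TZVP//B3LYP-D3(BJ)/def2-SVP in the gas phase, in electronic energy with zero-point energy, above the reactant at its lowest located minimum.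

Enthalpy is my next stop. Here the step has a 26.8 kcal/mol barrier at ωB97M-V/def2-TZVP//B3LYP-D3(BJ)/def2-SVP in the gas phase, in enthalpy, above the reactant at its lowest located minimum.

Now free energy. The harmonic treatment gives a 26.4 kcal/mol barrier at ωB97M-V/def2-TZVP//B3LYP-D3(BJ)/def2-SVP in the gas phase, in free energy (harmonic, 1 atm), above the reactant at its lowest located minimum.

I change the treatment of the low modes. That gives a 26.5 kcal/mol barrier at ωB97M-V/def2-TZVP//B3LYP-D3(BJ)/def2-SVP in the gas phase, in free energy (low modes after Grimme, 1 atm), above the reactant at its lowest located minimum.

One choice remains on this road. The standard state of a free energy in a dissolved system is the fixed reference concentration to which every species is referred.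

I switch to that reference with the harmonic treatment and note a 26.4 kcal/mol barrier at ωB97M-V/def2-TZVP//B3LYP-D3(BJ)/def2-SVP in the gas phase, in free energy (harmonic, 1 M), above the reactant at its lowest located minimum.

With the low modes after Grimme I note a 26.5 kcal/mol barrier at ωB97M-V/def2-TZVP//B3LYP-D3(BJ)/def2-SVP in the gas phase, in free energy (low modes after Grimme, 1 M), above the reactant at its lowest located minimum.

From where do I count? Up to now every number has started from the reactant at its lowest located minimum. The path itself begins in a minimum of its own, and I can start the count there too. That gives a 28.6 kcal/mol barrier at ωB97M-V/def2-TZVP//B3LYP-D3(BJ)/def2-SVP in the gas phase, in electronic energy, above the minimum at the reactant end of the path.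

Where does the step lead? I go to the product end, the open chain with its carbonyl group.

The step shows a reaction energy of -22.7 kcal/mol at B3LYP-D3(BJ)/def2-SVP in the gas phase, in electronic energy, between the minima at the two ends of the path.

The path closes with a reaction energy of -17.9 kcal/mol at ωB97M-V/def2-TZVP//B3LYP-D3(BJ)/def2-SVP in the gas phase, in electronic energy, between the minima at the two ends of the path.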